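We start at the whiteboard with the forecaster's first thought on seeing the two rings: the five-membered ring with its oxygen should be a reluctant diene. Let us write the step out in full: `Br[c:3]1[cH:2][cH:1]o[cH:7]1.O=C1C=C(Br)C(=O)[CH:5]=[CH:6]1>>O=C1C=C(Br)C(=O)[C@H:5]2[C@@H:1]3O[C@@H:7]([C:3](Br)=[CH:2]3)[C@@H:6]12`. As drawn, from left to right, this step is a Diels-Alder reaction. Partner A is `Br[c:3]1[cH:2][cH:1]o[cH:7]1`, which bears C1, C2, C3 and C7, and partner B is `O=C1[CH:6]=[CH:5]C(=O)C(Br)=C1`, which bears C5 and C6.

We read the drawing before anything else. In partner A, C1 and C7 are the two ring carbons beside the oxygen, and C3, next to C7, carries the bromine. In partner B, C5 and C6 are the two hydrogen-bearing carbons of one double bond, each joined to a carbonyl carbon, and the bromine stands on the other double bond of that ring. Two bonds form, C1-C5 and C7-C6, and the ring oxygen of partner A ends up as a bridge in the product.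

Now we follow the forecaster through partner B. It reasoned that two carbonyl groups conjugated to the reacting double bond would make a strongly electron-poor partner, and it thought the bromine would add to that pull. The forecaster judged that this pairing would temper the reluctance of the diene, and it guessed a figure for the barrier on those terms.

Next come the two new bonds. The forecaster argued that C5 and C6 would be nearly alike and that any difference would have to come from partner A. It reasoned that the bromine on C3 would make the neighbouring C7 slightly less nucleophilic than C1, a premise that is probably mistaken, as the bromine's lone-pair donation tends to make C7 the more nucleophilic of the two. The forecaster expected C1-C5 to be somewhat shorter at the transition state and C7-C6 to lag modestly. Finally, the forecaster reasoned that a weakly exothermic reaction with forming bonds still long would have a central transition state.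

Now to the calculation. The saddle point on this endo path has a single imaginary frequency of 517i cm-1, and its reacting atoms form a ring of six atoms. We put the ruler on the new bond at C1, and the optimised structure has C1-C5 measuring 2.10 Å at the transition state. The forecast of 2.22 Å for C1-C5 came out 0.12 Å too long, which counts as a hit. At the other terminus we find C7-C6 measuring 2.05 Å. The forecast of 2.32 Å for C7-C6 came out 0.27 Å too long. C1-C5 at the transition state, 2.10 Å, is longer than C7-C6, 2.05 Å. For scale, the calculation has C1-C5 measuring 1.59 Å at the product end of the path and C7-C6 measuring 1.58 Å.

Lengths are one measure, and we want a second. Charges are IAO charges and bond orders are Wiberg bond orders in the IAO basis, at B3LYP-D3(BJ)/def2-SVP. At the saddle point we read C1-C5 with a bond order of 0.44 at the transition state and C7-C6 with a bond order of 0.48. Inside the diene we read C1-C2 with a bond order of 1.24, C2-C3 with a bond order of 1.56 and C3-C7 with a bond order of 1.21. C1-C5 stands at 47% of its change in bond order, and C7-C6 stands at 51% of its change in bond order. The two forming bonds have made 49% of their change in bond order on average. On the position of the saddle point, the blind forecast that the transition state would be central holds: the saddle point is central. The path has a single stage.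

Let us turn to the orbitals. Across the two partners, the gap from the HOMO of partner A to the LUMO of partner B at B3LYP-D3(BJ)/def2-SVP, 2.6 eV, is smaller than the gap from the HOMO of partner B to the LUMO of partner A at B3LYP-D3(BJ)/def2-SVP, 7.6 eV. Charge moves as well: partner A has given up 0.21 e of charge at the transition state.

What does all this cost? Unless something else is named, barriers are counted from the separated molecules and given in electronic energy, in the gas phase, at ωB97M-V/def2-TZVP//B3LYP-D3(BJ)/def2-SVP. Partner A shows an electronic distortion energy of partner A of 25.6 kcal/mol at B3LYP-D3(BJ)/def2-SVP in the gas phase. Partner B shows an electronic distortion energy of partner B of 14.6 kcal/mol at B3LYP-D3(BJ)/def2-SVP in the gas phase. Between the two, the saddle point has an electronic interaction energy of -30.3 kcal/mol between the two distorted partners at the transition state at B3LYP-D3(BJ)/def2-SVP in the gas phase. Over the whole step we have a reaction energy of -14.6 kcal/mol in electronic energy between the separate, relaxed molecules of the two sides at ωB97M-V/def2-TZVP//B3LYP-D3(BJ)/def2-SVP in the gas phase. One figure for the climb is a 9.8 kcal/mol barrier in electronic energy above the separated molecules at B3LYP-D3(BJ)/def2-SVP in the gas phase. The figure we came for is a 12.6 kcal/mol barrier in electronic energy above the separated molecules at ωB97M-V/def2-TZVP//B3LYP-D3(BJ)/def2-SVP in the gas phase. The blind forecast of 16.0 kcal/mol for the barrier in electronic energy above the separated molecules at ωB97M-V/def2-TZVP//B3LYP-D3(BJ)/def2-SVP in the gas phase came out 3.4 kcal/mol too high.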